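Note to self, both reactions as drawn, trifluoromethyl member then cyclopropyl member: `C[C:1]#[N+:9][CH2-:4].C[C:2](C(F)(F)F)=[CH2:3]>>C[C:1]1=[N:9][CH2:4][C@@:2](C)(C(F)(F)F)[CH2:3]1` and `C[C:1]#[N+:9][CH2-:4].C[C:2](C1CC1)=[CH2:3]>>C[C:1]1=[N:9][CH2:4][C@@:2](C)(C2CC2)[CH2:3]1`.

Taken from left to right as drawn, each of the two reactions is a 1,3-dipolar cycloaddition of a nitrile ylide to an alkene.

Same in both: the nitrile ylide on the left, with a methyl group on C1, N9 next to it carrying the positive charge, and the methylene end C4 carrying the negative one. Its partner in each member is an alkene with the double bond C3-C2. C3 is a bare methylene end, and C2 carries a methyl group and one further group. On the right of each member stands one uncharged molecule. It holds a five-membered ring. The ring runs C1, N9, C4, C2, C3.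

New on the right: C1-C3 and C4-C2, the same two bonds in both members. C3-C2 drops to a single bond. The carbon-nitrogen triple bond of the ylide stands as a double bond in the ring, and both formal charges are gone. No connection between two atoms is gone.

The one change is the further group on C2: a trifluoromethyl group in the trifluoromethyl member, a cyclopropyl group in the cyclopropyl member. Either way it is bonded directly to C2, an atom whose bonds change. On the left C2 is an alkene carbon; on the right it is a ring carbon bonded to C3, C4, the methyl group and this group.

Lower means more negative or less positive, and a lower member is named only where the two differ by more than 1.0 kcal/mol; neither the kind of energy nor the level changes: each number is an electronic reaction energy at B3LYP-D3(BJ)/def2-SVP; both reaction energies are defined alike: the difference between the separate, relaxed molecules of the two sides, with the left-hand side subtracted; the structures of reactants and products were optimised once, in the gas phase, and both media use them.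

The reaction energies in the gas phase are -74.1 kcal/mol (the trifluoromethyl member) and -69.4 kcal/mol (the cyclopropyl member); the difference comes to 4.7 kcal/mol, and the lower value belongs to the trifluoromethyl member.

For the reaction energy in a conductor-like polarizable continuum model of toluene the calculation returns -74.1 kcal/mol for the trifluoromethyl member and -69.4 kcal/mol for the cyclopropyl member, so that the trifluoromethyl member lies 4.7 kcal/mol lower.

On paper, the cyclopropyl member's reaction forwards and the trifluoromethyl member's backwards add up to an exchange, whose energy is the cyclopropyl member's reaction energy less the trifluoromethyl member's.

From the gas phase to the conductor-like model of toluene, 0.0 kcal/mol is the shift of the trifluoromethyl member's reaction energy and 0.0 kcal/mol that of the cyclopropyl member's: the difference stays at +4.7 kcal/mol, the same to the tenth.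

For this class the count runs over 328 pairs, which draw on 315 reactions: the median sizes are 0.3 kcal/mol for the shift of a reaction energy and 0.2 kcal/mol for the change of a difference; in eight pairs out of ten the change stays at 0.3 kcal/mol or less; of 225 pairs with a lower member in the gas phase, that member is still the lower in the conductor-like model of toluene in 220, the other one in none, and the call is too close in 5; this pair is one of the pairs counted for the class.

Given a further pair from this class, take the difference in the conductor-like model of toluene to be its value in the gas phase: within 0.3 kcal/mol of that value eight times out of ten; the lower member stays the lower in 220 of 225 pairs that can be ranked; a difference changes by 0.2 kcal/mol in the median, a reaction energy on its own shifts by 0.3 kcal/mol: more, though not twice as much; the 0.3 kcal/mol reflects how the differences scatter, not how accurate the continuum model is.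

The rule holds exactly here: the difference is the same to the tenth at both settings; the ranking is the same both times: the trifluoromethyl member lies lower in the gas phase and in the conductor-like model of toluene.

How often such an estimate holds was counted on some computed cases of the class; for further cases it may hold less often.

The gas-phase reaction energies are better taken from ωB97M-V/def2-TZVP, which on the same geometries gives -80.8 kcal/mol for the trifluoromethyl member and -76.7 kcal/mol for the cyclopropyl member.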